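`COC(=O)O[C:5]1=[CH:7][C@H:9](C)[S:2](=O)(=O)[CH2:8]1>>COC(=O)O[C:5](/[CH:7]=[CH:9]/C)=[CH2:8].O=[S:2]=O`

`C[C@H:9]1[CH:7]=[C:5](C2CCC2)[CH2:8][S:2]1(=O)=O>>C/[CH:9]=[CH:7]/[C:5](C1CCC1)=[CH2:8].O=[S:2]=O`

The two reactions drawn here belong to one class: read from left to right, each is a cheletropic loss of sulfur dioxide from a 3-sulfolene to a diene.

The one change between the two structures is the group on C5. The methoxycarbonyloxy member carries a methoxycarbonyloxy group there, tied to C5 through an oxygen atom. The cyclobutyl member carries a four-carbon ring, tied to C5 through a ring carbon. Everything else is common to both. Each starting material is a five-membered ring of S2, C8, C5, C7 and C9, with two oxygens double-bonded to sulfur, a double bond between C5 and C7, and a methyl group on C9.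

Two bonds break, C9-S2 and C8-S2, and sulfur leaves the ring with its two oxygens. No new bond appears between atoms that were apart. In the carbon chain, C7-C5 drops to a single bond. C5-C8 rises to a double bond, and C9-C7 rises to a double bond. The changed group stands on neither breaking bond: C5 is bonded directly to C8, one end of C8-S2, and lies two bonds from C9, the end of C9-S2. The products are sulfur dioxide and an open-chain diene, which keeps the changed group on C5 and the methyl group on C9, with C8 as its methylene end.

All barriers here are electronic energies in the gas phase; both levels are asked on one set of geometries, optimised at B3LYP-D3(BJ)/def2-SVP; both members' barriers are counted from the reactant at its lowest located minimum; two barriers that lie 1.0 kcal/mol or less apart count as too close to call.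

At M06-2X/def2-TZVP, the methoxycarbonyloxy member has a barrier of 30.2 kcal/mol and the cyclobutyl member one of 32.7 kcal/mol: the two lie 2.5 kcal/mol apart, and the methoxycarbonyloxy member has the lower barrier.

The methoxycarbonyloxy member's barrier stands at 31.9 kcal/mol and the cyclobutyl member's at 34.5 kcal/mol at ωB97M-V/def2-TZVP; between the two lies a gap of 2.6 kcal/mol, the methoxycarbonyloxy member being the lower.

Going from M06-2X/def2-TZVP to ωB97M-V/def2-TZVP, the barrier of the methoxycarbonyloxy member moves by +1.7 kcal/mol, that of the cyclobutyl member by +1.8 kcal/mol; the gap, the cyclobutyl member's barrier less the methoxycarbonyloxy member's, goes from +2.5 kcal/mol to +2.6 kcal/mol: a move of 0.1 kcal/mol.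

Over 397 counted pairs, made of 293 reactions of this class, barriers move by 2.1 kcal/mol in the median, gaps by 0.2 kcal/mol, each taken without its sign; in eight of ten pairs the gap moves by 0.4 kcal/mol at most; the order that is called at M06-2X/def2-TZVP, in 240 pairs, stands at ωB97M-V/def2-TZVP in 227, is turned round in none and is too close to call in 13; this pair is among those counted.

With a further pair of the class in view, the gap at M06-2X/def2-TZVP stands for the gap at ωB97M-V/def2-TZVP, give or take 0.4 kcal/mol in eight cases of ten; against a gap's 0.2 kcal/mol, a barrier's own median move is 2.1 kcal/mol: twice as much or more; none of these numbers says how accurate either level is.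

This pair's gap moves by 0.1 kcal/mol, within the 0.4 kcal/mol that eight of ten keep; and the order stands: the lower barrier is the methoxycarbonyloxy member's at M06-2X/def2-TZVP and at ωB97M-V/def2-TZVP.

How often such an estimate holds was counted on some computed cases of the class; for further cases it may hold less often.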